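The ethyl member: `CC[C:1]#[N+:3][CH2-:8].C[C:4]([N+](=O)[O-])=[CH2:9]>>CC[C:1]1=[N:3][CH2:8][CH2:9][C@@:4]1(C)[N+](=O)[O-]`. The hydrogen member: `[CH:1]#[N+:3][CH2-:8].C[C:4]([N+](=O)[O-])=[CH2:9]>>C[C@:4]1([N+](=O)[O-])[CH:1]=[N:3][CH2:8][CH2:9]1`. One class holds both reactions shown: taken from left to right as drawn, either one is a 1,3-dipolar cycloaddition of a nitrile ylide to an alkene.

Same in both reactions: the alkene on the left-hand side, with C4 carrying a methyl group and a nitro group and joined by a double bond to the methylene end C9. The other molecule on the left has the same core in both members: C1 triple-bonded to N3, and N3 bonded to the methylene carbon C8, with the formal positive charge on N3 and the formal negative charge on C8. On the right-hand side of each reaction stands one molecule, a five-membered ring of four carbons and one nitrogen. Going round it: C1, N3, C8, C9, C4. Two bonds form, the same two in both members: C1-C4 and C8-C9. C4-C9 drops to a single bond. The carbon-nitrogen triple bond of the left-hand side is a double bond on the right-hand side, and the formal charges on N3 and C8 are gone. The one group that is changed is the group on C1: an ethyl group in the ethyl member, a hydrogen atom in the hydrogen member. It sits directly on an atom whose bonds change, on both sides: on the left on the triple-bonded carbon, on the right on the ring carbon double-bonded to N3 and singly bonded to C4.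

The structures of reactants and products were optimised once, in the gas phase, and both media use them; what is compared throughout is the electronic reaction energy at B3LYP-D3(BJ)/def2-SVP; a difference of 1.0 kcal/mol or less is too close to call; above that, the lower reaction energy is the more negative or less positive one; one definition serves both members: right-hand side less left-hand side, taken between the separate, relaxed molecules of the two sides. In the gas phase the reaction energy of the ethyl member is -72.8 kcal/mol and that of the hydrogen member -69.9 kcal/mol; the two differ by 2.9 kcal/mol, with the ethyl member the lower. The ethyl member has a reaction energy of -72.0 kcal/mol in a conductor-like polarizable continuum model of toluene, the hydrogen member one of -69.4 kcal/mol; the two differ by 2.6 kcal/mol, with the ethyl member the lower. The hydrogen member's reaction energy less the ethyl member's equals the energy of an exchange on paper, in which the hydrogen member's reaction runs forwards and the ethyl member's backwards. Putting the conductor-like model of toluene in place of the gas phase shifts the ethyl member's reaction energy by +0.8 kcal/mol and the hydrogen member's by +0.5 kcal/mol: the difference goes from +2.9 kcal/mol to +2.6 kcal/mol, a change of 0.3 kcal/mol. For 149 pairs from 176 reactions of the class, by size, reaction energies shift by 0.3 kcal/mol in the median and differences change by 0.2 kcal/mol; eight in ten differences change by no more than 0.3 kcal/mol; for the 115 pairs that can be ranked in the gas phase, the ranking in the conductor-like model of toluene is the same in 113, reversed in none and too close to call in 2; this pair is part of that count. On a further pair from this class, take the difference as it stands in the gas phase and use that value in the conductor-like model of toluene: eight pairs out of ten stay within 0.3 kcal/mol; the lower member stays the lower in 113 of 115 pairs that can be ranked; one reaction energy alone shifts by 0.3 kcal/mol in the median, more than the 0.2 kcal/mol of a difference but short of double; what is measured is the change of medium, not the error of the continuum model. This pair's own difference changes by 0.3 kcal/mol between the two settings, within the rule's 0.3 kcal/mol; the ranking is the same both times: the ethyl member lies lower in the gas phase and in the conductor-like model of toluene.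

How often such an estimate holds was counted on some computed cases of the class; for further cases it may hold less often.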